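`CCC(C)=[C:7]=[O:8].C[C:6](F)=[C:1]=O`

Bonds to sort out, C6-C7, C1-O8, C6-C1 and C7-O8, all on one drawing: `CCC(C)=[C:7]=[O:8].C[C:6](F)=[C:1]=O>>CC/C(C)=[C:7]1\[O:8][C:1](=O)[C@:6]1(C)F`. As drawn, from left to right, this step is a [2+2] cycloaddition of two ketenes to a 4-alkylidene beta-lactone (the diketene type).

Partners as drawn. `CCC(C)=[C:7]=[O:8]` is the ketene with the ethyl and methyl groups: C7 is its central carbon, double-bonded to O8 on one side and, on the other, to a carbon that carries the ethyl group and the methyl group. `C[C:6](F)=[C:1]=O` is the other ketene: C1 is its central carbon, double-bonded to its own oxygen and to C6, and C6 carries a methyl group and a fluorine atom.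

Each ketene has two double bonds in a row, and each puts just one of them to use. In the ethyl-bearing ketene that is C7-O8, the carbon-oxygen one. In the fluorine-bearing ketene it is C6-C1, the carbon-carbon one. The two remaining double bonds stay as drawn.

C6-C7 forms, joining the fluorine-bearing carbon to the central carbon of the other ketene. C1-O8 forms, joining the central carbon of the fluorine-bearing ketene to the oxygen of the other. C6-C1 drops to a single bond. C7-O8 drops to a single bond. No bond breaks outright, and no hydrogen moves.

New in `CC/C(C)=[C:7]1\[O:8][C:1](=O)[C@:6]1(C)F` is a four-membered ring of C7, O8, C1 and C6, with C1 now a ring carbonyl carbon, C6 a stereocentre bearing methyl and fluorine, and C7 carrying an exocyclic double bond of defined geometry.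

In this class two molecules meet at the saddle point; level, geometries and harmonic frequencies: B3LYP-D3(BJ)/def2-SVP, gas phase; both barriers count from the separated molecules. Vibrations keep half a quantum each even at absolute zero: the zero-point energy; its change on the way to the saddle point goes into the barrier. 13.6 kcal/mol in electronic energy, 14.5 kcal/mol with zero-point energy: a correction of +0.9 kcal/mol. 272 reactions counted for the class: a median correction of +1.3 kcal/mol, four in five between +0.8 kcal/mol and +1.9 kcal/mol. Adding 1.3 kcal/mol to the electronic barrier of each of these reactions gave the one with zero-point energy to within 0.6 kcal/mol in at least four cases in five: the margin to keep. This reaction's own sum, 14.9 kcal/mol, misses the computed 14.5 kcal/mol by 0.4 kcal/mol: inside the margin.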